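Look at the two reactants with me, `[H]/N=[C:9](/C)[NH2:8]` and `N/[CH:2]=[CH:1]/N`, and put yourself in the seat of somebody who has the structures and nothing else. The forecaster thought at once of a four-centre group transfer. It reasoned that adding a sigma bond across a pi bond within so small a ring should give poor orbital overlap, and that the barrier should therefore be high.

What can you read off the drawings yourself? In the reactants, C9 carries the amino nitrogen N8, and C1 and C2 are the two carbons of the double bond. In the product `[H]/N=[C:9](\C)[C@H:2](N)[CH:1](N)[NH2:8]`, the C9-C2 bond forms, the N8-C1 bond forms, and the C9-N8 bond breaks. The reacting atoms C9, C2, C1 and N8 make a ring of four atoms at the transition state. The imine nitrogen stays on C9 on both sides.

Did the forecaster see any relief in the substituents? It reasoned that the two amino groups on the alkene should give the attack of C2 on C9 some push. It also argued that the amidine carbon would be only a mild electrophile, since its own nitrogens were thought to donate into it. The forecaster judged N8 a poor leaving group that would have to reach C1 while still partly held by C9. It expected the stabilisation of the amidine to be gone in the product, and it inferred that the transition state should resemble the product. The forecaster pictured both new bonds as already fairly short at the saddle point, and it guessed the contact to nitrogen would be the slightly shorter of the two.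

Now the geometry. The calculation gives lengths of 1.66 Å for C9-C2 and 2.05 Å for N8-C1 and 1.60 Å for C9-N8 at the transition state. The guess that the contact to nitrogen would be the shorter of the new bonds does not hold. How far has each bond come? One convention is needed for that: charges are IAO charges and bond orders are Wiberg bond orders in the IAO basis, at B3LYP-D3(BJ)/def2-SVP on the data set's geometries. On that footing the calculation gives a bond order of 0.77 for C9-C2 at the transition state and a bond order of 0.41 for N8-C1. As shares of the whole change: C9-C2 has made 79% of its change in bond order, and N8-C1 has made 40% of its change in bond order. For the bond that breaks, C9-N8 has made 35% of its change in bond order. Over all three, the three forming and breaking bonds have made 51% of their change in bond order on average.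

How high is the saddle point? A word on bookkeeping comes here: energies are given in electronic energy at B3LYP-D3/TZVP in the gas phase, unless something else is named, and a barrier is counted from the separate reactants, each as the data set optimised it on its own. The energies are the RGD1 data set's own, at B3LYP-D3/TZVP; the set assigned the saddle point to this reaction with a trained classifier and reports no path followed from it at a DFT level; bond orders and charges are ours, at B3LYP-D3(BJ)/def2-SVP on the data set's geometries. The calculation gives a barrier of 48.0 kcal/mol in electronic energy at B3LYP-D3/TZVP in the gas phase (above the separate reactants, each as the data set optimised it on its own). For the balance between the two sides it gives a reaction energy of -15.6 kcal/mol in electronic energy at B3LYP-D3/TZVP in the gas phase (between the molecules of the two sides, each as the data set optimised it on its own). The way back from the product has a reverse barrier of 63.6 kcal/mol in electronic energy at B3LYP-D3/TZVP in the gas phase (above the product as the data set optimised it on its own).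

You can now go through the guesses item by item. On the height: the blind forecast of 52.0 kcal/mol for the barrier in electronic energy at B3LYP-D3/TZVP in the gas phase (above the separate reactants, each as the data set optimised it on its own) came out 4.0 kcal/mol too high. On the carbon-carbon contact: the blind forecast of 2.10 Å for C9-C2 at the transition state came out 0.44 Å too long. On the contact to nitrogen: the forecast of 2.00 Å for N8-C1 came out 0.05 Å too short, which counts as a hit. On the look of the saddle point: the blind forecast that the transition state would be late does not hold: the transition state is central.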